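`[H]/N=[C:4](N)\[C:7](C)=[N:1]\N(C)C`

C4-N1 is the bond to make and C4-C7 the bond to break in `[H]/N=[C:4](N)\[C:7](C)=[N:1]\N(C)C>>[H]/N=[C:4](N)\[N+:1](N(C)C)=[C-:7]\C`. A carbon-nitrogen bond forms and a carbon-carbon bond breaks: this step and the other members of its class, steps that start from one molecule, taken from two public data sets and computed anew, share this pattern of bonds. The sorting looks at the changing bonds and at which of them share an atom, at nothing beyond in the molecule; the members hold up to 10 non-hydrogen atoms.

What is the reactant? It is an open chain with no ring and no formal charge. C4 and C7 are joined by a single bond. C4 carries an amino group and a double bond to an imine nitrogen that bears one hydrogen. C7 carries a methyl group and a double bond to N1. N1 carries a dimethylamino group through a single nitrogen-nitrogen bond.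

How do the reacting atoms stand to one another? C7 lies between the other two: C4 is one bond from C7 and two bonds from N1. The carbon that leaves C7 takes its amino group and its imine nitrogen with it to the neighbouring N1.

What is new in the product? C4 now bears N1 in place of C7. N1 bears three neighbours, C4, C7 and the dimethylamino nitrogen, and has a formal positive charge. C7 bears only N1 and the methyl group, and has a formal negative charge.

Electronic energies in the gas phase, barriers from the minimum at the reactant end of the path; both levels on geometries from B3LYP-D3(BJ)/def2-SVP.

From M06-2X/def2-TZVP to ωB97M-V/def2-TZVP this step's barrier goes from 84.9 kcal/mol to 84.8 kcal/mol: by -0.1 kcal/mol. Eight of ten of the 297 steps of its class computed alike show a move between -1.4 kcal/mol and +2.3 kcal/mol, with a median of -0.6 kcal/mol: this step lies inside that span. Here the allowance outweighs the class's median move, -0.6 kcal/mol; for a next step computed alike expect the barrier at ωB97M-V/def2-TZVP within 2.9 kcal/mol of its barrier at M06-2X/def2-TZVP plus the class's median: it held in eight of ten or more of these steps. This step's own barriers, 84.9 kcal/mol at M06-2X/def2-TZVP and 84.8 kcal/mol at ωB97M-V/def2-TZVP, differ by 0.1 kcal/mol; the class's median added gives a sum of 84.3 kcal/mol, 0.5 kcal/mol away: within the allowance; for this one step adding the median widens the miss. This step belongs to the 297 steps counted.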